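`C/[N:2]=[CH:7]/[CH:9]=[C:4](/c1cccc([N+](=O)[O-])c1)[CH3:6]>>C[NH:2]/[CH:7]=[CH:9]\[C:4](c1cccc([N+](=O)[O-])c1)=[CH2:6]`

`COc1ccc(/[C:4](=[CH:9]/[CH:7]=[N:2]/C)[CH3:6])cc1>>COc1ccc([C:4](/[CH:9]=[CH:7]\[NH:2]C)=[CH2:6])cc1`

One class holds both reactions shown: taken from left to right as drawn, either one is a [1,5] sigmatropic shift of hydrogen from a methyl group, cis to the imine carbon and facing the lone pair of nitrogen, to the nitrogen of a 1-azadiene, giving a dienamine.

One change between the two sides: H6 is bonded to C6 on the left-hand side and to N2 on the right-hand side, in the 3-nitrophenyl member and in the 4-methoxyphenyl member alike. The left-hand side of each is the azadiene: a chain of N2, C7, C9 and C4, with double bonds between N2 and C7 and between C9 and C4, and C6 as a methyl group on C4. The right-hand side of each is the dienamine: N2 carries the former H6, and C6 is a methylene end on C4. Bonds, once for both members: H6-N2 forms and H6-C6 breaks. C6-C4 rises to a double bond and C9-C7 rises to a double bond. C4-C9 drops to a single bond and C7-N2 drops to a single bond. The changed group is the aryl group on C4: a 3-nitrophenyl ring in the 3-nitrophenyl member, a 4-methoxyphenyl ring in the 4-methoxyphenyl member. On both sides of both reactions it sits directly on C4, an atom whose bonds change. The substituent that differs lies further off on that ring: the nitro group meta to the ring carbon bonded to C4 in the 3-nitrophenyl member, the methoxy group para to it in the 4-methoxyphenyl member.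

The same structures, those optimised in the gas phase, are used in both media; two reaction energies within 1.0 kcal/mol of each other are too close to call; otherwise the more negative one is named as the lower; both reaction energies are defined alike: the difference between the reactant and the product, each at its lowest located minimum, with the left-hand side subtracted; neither the kind of energy nor the level changes: each number is an electronic reaction energy at B3LYP-D3(BJ)/def2-SVP.

The reaction energies in the gas phase are 2.0 kcal/mol (the 3-nitrophenyl member) and 2.8 kcal/mol (the 4-methoxyphenyl member); the two differ by 0.8 kcal/mol: too close to call.

In a conductor-like polarizable continuum model of acetonitrile the reaction energy of the 3-nitrophenyl member is 1.3 kcal/mol and that of the 4-methoxyphenyl member 2.4 kcal/mol; the difference comes to 1.1 kcal/mol, and the lower value belongs to the 3-nitrophenyl member.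

The difference, the 4-methoxyphenyl member's reaction energy less the 3-nitrophenyl member's, is what a formal exchange would cost or give: the 4-methoxyphenyl member's reaction forwards together with the 3-nitrophenyl member's backwards.

As the medium changes, the 3-nitrophenyl member's reaction energy shifts by -0.7 kcal/mol, the 4-methoxyphenyl member's by -0.4 kcal/mol; the difference was +0.8 kcal/mol and becomes +1.1 kcal/mol: a change of 0.3 kcal/mol.

For 146 counted pairs from 120 reactions of the class, the median shift of a reaction energy is 0.7 kcal/mol in size, the median change of a difference 0.9 kcal/mol; eight in ten differences change by 1.9 kcal/mol or less; a lower member is named in the gas phase in 95 pairs; in the conductor-like model of acetonitrile that member stays lower in 87, gives way in none, and the call is too close in 8; the pairs counted for the class include this pair.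

For one more pair from the class, the difference in the gas phase is kept as the estimate in the conductor-like model of acetonitrile, with 1.9 kcal/mol either way covering eight cases out of ten; the lower member stays the lower in 87 of 95 pairs that can be ranked; here the difference is no steadier than a single reaction energy, whose median shift is 0.7 kcal/mol against 0.9 kcal/mol; the accuracy of the continuum model is not what these counts test.

For this pair the rule is off by 0.3 kcal/mol, a miss within the 1.9 kcal/mol that covers eight pairs in ten; in the gas phase no lower member can be named, while in the conductor-like model of acetonitrile the 3-nitrophenyl member lies lower.

How often such an estimate holds was counted on some computed cases of the class; for further cases it may hold less often.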